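Which bonds have to be made and broken is read from the labelled atoms of the reaction as drawn: `CC(=O)c1ccc([C:9](=[O:7])/[CH:5]=[C:1](/C)[O:4][CH:3]=O)cc1>>CC(=O)c1ccc(/[C:9]([O:7][CH:3]=O)=[CH:5]/[C:1](C)=[O:4])cc1`. The step drawn here, read from left to right, is a 1,5-shift of an acyl group between the two oxygens of an enol ester of a 1,3-dicarbonyl compound. One bond has to be made, O7-C3, and one has to be broken, O4-C3. C3 is the carbon of a formyl group: it bears one hydrogen and a doubly bonded oxygen that carries no label. In the reactant this formyl group is attached through O4 to C1, and that link is the ester bond of the enol ester. C1 carries a methyl group and O4, and it is doubly bonded to C5, a carbon with one hydrogen. C5 is singly bonded to C9, the carbon of a ketone carbonyl whose oxygen is O7. The third substituent on C9 is a benzene ring, and this ring holds an acetyl group para to C9. None of the bonds of that acetyl group or of the ring changes. The atoms O7, C9, C5, C1 and O4 form an open chain that joins the oxygen receiving the formyl group to the oxygen giving it up. Within this chain C9-C5 rises to a double bond and C1-O4 rises to a double bond, while O7-C9 drops to a single bond and C5-C1 drops to a single bond. The product is again an enol ester, now with the formyl group on O7 and with the benzene ring on its enol carbon, C9. C1, with its methyl group, is now a ketone carbonyl carbon. On geometries from B3LYP-D3(BJ)/def2-SVP throughout: electronic energies in the gas phase, with barriers from the reactant at its lowest located minimum. +0.1 kcal/mol: by so much this step's barrier moves from B3LYP/def2-SVP, 10.2 kcal/mol, to B3LYP-D3(BJ)/def2-SVP, 10.3 kcal/mol. The class's own record, 160 steps computed alike: a median move of -0.1 kcal/mol, eight of ten from -1.7 kcal/mol to +0.3 kcal/mol: this step lies inside that span. Between B3LYP/def2-SVP and B3LYP-D3(BJ)/def2-SVP the class's median move is small, -0.1 kcal/mol: on a next step of this class computed alike it is the allowance that counts: 1.6 kcal/mol around the barrier at B3LYP/def2-SVP with the median added, as in eight of ten or more of these steps. Tried on this step: 10.1 kcal/mol expected, 10.3 kcal/mol found at B3LYP-D3(BJ)/def2-SVP: off by 0.2 kcal/mol, inside the allowance.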